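Consider the step drawn as `O=c1o[cH:3][cH:5][cH:8][cH:4]1.C[C:2](C1CC1)=[CH2:9]>>C[C@:2]1(C2CC2)[C@@H:4]2C(=O)O[C@@H:3]([CH:5]=[CH:8]2)[CH2:9]1`. On the pyrone ring, C3 is bonded to the ring oxygen, and C4 is bonded to the ring carbonyl carbon; C5 and C8 lie between these two atoms. On the alkene, C2 carries a methyl group and a cyclopropyl group, and C9 is a methylene end. As drawn, from left to right, this step is a Diels-Alder reaction of a 2-pyrone with an alkene. Two bonds form: C4-C2 closes onto the substituted alkene carbon, and C3-C9 closes onto the methylene end. In the pyrone ring, C5-C3 drops to a single bond, C4-C8 drops to a single bond, and C8-C5 rises to a double bond. C2-C9 drops to a single bond. The drawing names these bonds and gives no height for the barrier.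

The saddle point and the minima on both sides were optimised at B3LYP-D3(BJ)/def2-SVP; each further level here is a single point on those optimised structures. How high is the barrier at the level of the optimisation, what reaction energy belongs to it, and how far do both numbers differ from level to level?

What follows is electronic energy at B3LYP-D3(BJ)/def2-SVP in the gas phase wherever nothing else is named, with each barrier counted from the separated molecules. For the saddle point, the calculation finds a 16.2 kcal/mol barrier at B3LYP-D3(BJ)/def2-SVP in the gas phase, in electronic energy, above the separated molecules. The step as a whole carries a -23.5 kcal/mol reaction energy at B3LYP-D3(BJ)/def2-SVP in the gas phase, in electronic energy, between the separate, relaxed molecules of the two sides.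

What do the same structures give at another level? The saddle point now stands at a 28.0 kcal/mol barrier at B3LYP/def2-SVP//B3LYP-D3(BJ)/def2-SVP in the gas phase, in electronic energy, above the separated molecules. The two sides of the step are separated by a -12.2 kcal/mol reaction energy at B3LYP/def2-SVP//B3LYP-D3(BJ)/def2-SVP in the gas phase, in electronic energy, between the separate, relaxed molecules of the two sides. From B3LYP-D3(BJ)/def2-SVP to B3LYP/def2-SVP//B3LYP-D3(BJ)/def2-SVP the barrier, counted from the separated molecules, rises by 11.8 kcal/mol; both barriers are in electronic energy in the gas phase.

Then come two levels that share a functional and differ in basis set. The first of the pair yields a 16.6 kcal/mol barrier at M06-2X/6-31G(d)//B3LYP-D3(BJ)/def2-SVP in the gas phase, in electronic energy, above the separated molecules. For the whole step it yields a -31.2 kcal/mol reaction energy at M06-2X/6-31G(d)//B3LYP-D3(BJ)/def2-SVP in the gas phase, in electronic energy, between the separate, relaxed molecules of the two sides. From B3LYP-D3(BJ)/def2-SVP to M06-2X/6-31G(d)//B3LYP-D3(BJ)/def2-SVP the barrier, counted from the separated molecules, moves by 0.4 kcal/mol, which counts as about the same; both barriers are in electronic energy in the gas phase.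

The second of the pair assigns the saddle point a 17.7 kcal/mol barrier at M06-2X/6-311+G(d,p)//B3LYP-D3(BJ)/def2-SVP in the gas phase, in electronic energy, above the separated molecules. The whole step then carries a -28.5 kcal/mol reaction energy at M06-2X/6-311+G(d,p)//B3LYP-D3(BJ)/def2-SVP in the gas phase, in electronic energy, between the separate, relaxed molecules of the two sides. From B3LYP-D3(BJ)/def2-SVP to M06-2X/6-311+G(d,p)//B3LYP-D3(BJ)/def2-SVP the barrier, counted from the separated molecules, rises by 1.5 kcal/mol; both barriers are in electronic energy in the gas phase.

One level remains. Its single point on the saddle point comes to a 16.7 kcal/mol barrier at PBE0-D3(BJ)/def2-TZVP//B3LYP-D3(BJ)/def2-SVP in the gas phase, in electronic energy, above the separated molecules. Between the two sides it comes to a -28.4 kcal/mol reaction energy at PBE0-D3(BJ)/def2-TZVP//B3LYP-D3(BJ)/def2-SVP in the gas phase, in electronic energy, between the separate, relaxed molecules of the two sides. From B3LYP-D3(BJ)/def2-SVP to PBE0-D3(BJ)/def2-TZVP//B3LYP-D3(BJ)/def2-SVP the barrier, counted from the separated molecules, moves by 0.5 kcal/mol, which counts as about the same; both barriers are in electronic energy in the gas phase.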